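Which bonds have to be made and broken in `C[C:7]1([CH3:6])C[C@@H:5]1[CH3:9]>>C[C:7](C[CH:5]=[CH2:9])=[CH2:6].[H][H]`, and what becomes of H9-H6, C9-H9, C5-C7 and C6-H6? This step is classed by the bonds that change in it: a hydrogen-hydrogen bond forms, a carbon-carbon bond breaks, two carbon-hydrogen bonds break and two carbon-carbon single bonds become double bonds; the other members are steps that start from one molecule, taken from two public data sets and computed anew, that share this pattern. Membership goes by the changing bonds and by which of them share an atom, not by what else the molecule bears; the largest member has 8 non-hydrogen atoms.

Look at your starting molecule, `[CH3:9][C@H:5]1C[C:7]1(C)[CH3:6]`. What is it? It is a cyclopropane bearing three methyl groups, and its ring of three carbon atoms is made of C7, C5 and one unlabelled methylene carbon. C7 carries two methyl groups, the labelled C6 and an unlabelled one. C5 carries one hydrogen and the methyl carbon C9. Where do the two hydrogens that depart sit? H6 sits on C6 and H9 sits on C9, one on each labelled methyl group. Which ring bond is lost? C5-C7 breaks, and the ring opens there. C9-H9 and C6-H6 break, and H9-H6 forms, giving one molecule of `[H][H]`. What about the carbons that lose those hydrogens? C9-C5 rises to a double bond, and C7-C6 rises to a double bond. What is new in the open-chain diene `[CH2:9]=[CH:5]C[C:7](=[CH2:6])C` is this pair of double bonds, each ending in a methylene group, with the unlabelled carbon from the ring linking C5 and C7. At the saddle point, the reacting atoms form a ring of six atoms.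

B3LYP-D3(BJ)/def2-SVP for energies, geometries and harmonic frequencies alike, an ideal gas at 298.15 K and 1 atm; in this class one molecule passes through the saddle point, and barriers count from the minimum at the reactant end of the path. Three terms lead from the electronic barrier to the free energy of activation: zero-point energy, thermal enthalpy, and minus the temperature times the entropy, each as a change. A correction of -5.3 kcal/mol leads from this step's barrier of 66.3 kcal/mol in electronic energy to 61.0 kcal/mol in free energy. Four in five of 32 counted steps of the class show a correction from -8.3 kcal/mol to -5.2 kcal/mol, median -7.0 kcal/mol; this step's correction lies inside that range. With 7.0 kcal/mol taken off, the electronic barrier met the barrier in free energy within 1.8 kcal/mol in at least four of five counted steps; the same serves for a further step of the class. For this step the median correction gives 59.3 kcal/mol, the computed barrier 61.0 kcal/mol: a gap of 1.7 kcal/mol, inside the margin.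

How often such an estimate holds was counted on some computed cases of the class; for further cases it may hold less often.

B3LYP-D3(BJ)/def2-SVP puts this step's electronic barrier too low: on the same geometries ωB97M-V/def2-TZVP gives 74.7 kcal/mol.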